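The exam question: in the step `C1c2c(cc(c(OC[CH:7]=[CH2:4])[c:5]2)O)[C@@]2(CCC3(OCCO3)C3=CO[C@H]1[C@H]23)C#N>>[c:5]12c(c(O)cc3c2C[C@@H]2[C@@H]4[C@]3(CCC3(C4=CO2)OCCO3)C#N)OC[CH:7][CH2:4]1`, which bonds change, what lengths do they have at the saddle point, and how high does the barrier lie?

C4-C5 forms, and no drawn bond breaks. C4-C7, a double bond in the reactant, falls to a single bond in the product. Read left to right, the step is a six-membered ring closure by an aryl radical onto an allyl group.

C5 is the ring carbon that carries the radical in the reactant. Its two ring neighbours are the carbon bearing the ether oxygen of the allyl group and the carbon bearing the methylene group of the fused skeleton. A hydroxyl group stands on the ring carbon next to the one with the ether oxygen. C4 is the methylene end of the allyl group. C7, its neighbour, is also bonded to the methylene group on the ether oxygen. The cyano group and the ring with two oxygens are bonded to none of these atoms. In the product, C4 and C5 are joined, and the drawn radical centre is C7.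

How close are C4 and C5 in the transition state? What length does C4-C7 have there? The two carbons C4 and C5 show C4-C5 measuring 2.34 Å at the saddle and a C4-C5 distance of 1.51 Å at the path's end. The C4-C7 bond shows C4-C7 of length 1.32 Å at the start of the path, a C4-C7 distance of 1.34 Å in the transition state and a C4-C7 distance of 1.48 Å at the path's product end.

How high is the climb to this structure, and where does the step finish? For the energies, barriers start from the minimum at the start of the path, as gas-phase electronic energy. OrbMol v2 (a neural network potential) supplied both energies and geometries. The step has a 6.5 kcal/mol barrier. For the whole step the computation returns a reaction energy that comes to -38.9 kcal/mol from the first minimum to the last. A single initial conformer lies behind the barrier. The potential imitates ωB97M-V with def2-TZVPD.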